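Look at what sits at the reacting atoms in this reaction: `C[CH:9]=[N+:3]=[N-:7].CC(=O)C1=CC(=O)[CH:6]=[CH:4]C1=O>>CC(=O)C1=CC(=O)[C@H:6]2[C@@H:9](C)[N:3]=[N:7][C@H:4]2C1=O`. As drawn, from left to right, this step is a 1,3-dipolar cycloaddition of a diazo compound to an alkene.

What does the diazo compound bring? C9 carries a methyl group and one hydrogen, and it is joined to N3, the middle nitrogen, which in turn is joined to the end nitrogen, N7. As drawn, N3 bears a formal plus charge and N7 a formal minus charge.

And the alkene? You find it in the other molecule, a quinone: a six-membered ring with two ketone carbonyl groups opposite each other and an acetyl group on one ring carbon. The double bond between C6 and C4 is the one that reacts. C6 and C4 each bear one hydrogen, and each stands next to a ring carbonyl carbon. What tells these two atoms apart? The carbonyl carbon beside C4 is bonded to the ring carbon that carries the acetyl group; the one beside C6 is bonded to the ring carbon that carries a hydrogen. Those two ring carbons share the ring's other double bond.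

Which bonds change? C9-C6 forms, and N7-C4 forms too, so you have two new bonds. C9-N3 drops to a single bond, and C6-C4 drops to a single bond. N3 and N7 are drawn with a double bond on both sides of the arrow. At the saddle point the reacting atoms form a ring of five atoms.

What is new in the product? A five-membered ring of C9, N3, N7, C4 and C6 shares the C6-C4 edge with the six-membered ring, and the formal charges are gone. C9 now bears the methyl group, one hydrogen, N3 and C6, while C4 bears N7 and C6 its new bond to C9.

The geometries come from B3LYP-D3(BJ)/def2-SVP; the barriers, electronic energies in the gas phase, count from the complex of the two partners. Counted from the separated molecules this step's barrier at B3LYP-D3(BJ)/def2-SVP is 0.6 kcal/mol: the two first bind to a complex 12.4 kcal/mol below them, and it is from that complex that the climb to the saddle point starts; so the barriers here count from it. The depth of the complex is no sharp number here: in a double-zeta basis close partners borrow each other's basis functions, and that lowers both the complex and the transition state by a few kcal/mol against the separated molecules. The barrier of this step: 13.0 kcal/mol at B3LYP-D3(BJ)/def2-SVP; 13.1 kcal/mol at ωB97M-V/def2-TZVP; the move, +0.1 kcal/mol. Its class, 674 steps computed alike, has a median of +2.0 kcal/mol for that change, with eight of ten from +1.0 kcal/mol to +3.0 kcal/mol: this step lies under the lower end of that span. Add the class's median to a barrier at B3LYP-D3(BJ)/def2-SVP: in eight of ten or more of these steps the sum lay within 1.0 kcal/mol of the barrier at ωB97M-V/def2-TZVP; on a next step of the class allow for as much. This step's own sum, 15.0 kcal/mol, misses its barrier at ωB97M-V/def2-TZVP by 1.9 kcal/mol: more than the allowance; with nothing added the two barriers lie 0.1 kcal/mol apart; this step is one of the 674 steps counted.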